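The bond that has to break in `C[C@H:9]1[CH2:4][C:7](c2ccc([N+](=O)[O-])cc2)=[N:1]1>>C/[CH:9]=[N:1]\[C:7](c1ccc([N+](=O)[O-])cc1)=[CH2:4]` is C4-C9.

As drawn, from left to right, this step is a four-electron ring opening of a 1-azetine.

The starting molecule is a four-membered ring, and reading round it gives N1, C7, C4 and C9, then back to N1. N1 has a double bond to C7 and a single bond to C9, and it bears no hydrogen. C7, the other end of that double bond, also carries a benzene ring, which has a nitro group para to C7. The nitro group is drawn with a positive nitrogen and a negative oxygen, and the molecule as a whole is neutral. C4 is a ring methylene with two hydrogens, joined to C7 and C9 by single bonds. C9 is the one stereocentre in the molecule: besides its bonds to C4 and N1 it bears a methyl group and one hydrogen, and the drawing gives it a definite configuration.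

C4-C9 breaks, and this opens the ring. It is the one bond broken in the step, and as drawn the step forms no bond between atoms that were previously unbonded. In the open chain, C4 is a terminal methylene and C4-C7 rises to a double bond. C7 keeps its nitrophenyl group, and C7-N1 drops to a single bond. N1-C9 rises to a double bond, with C9 bearing the methyl group and one hydrogen, and the methyl group is drawn on the same side of that double bond as C7. The stereocentre at C9 is gone.

Counted from the reactant at its lowest located minimum; in this class one molecule passes through the saddle point; all at B3LYP-D3(BJ)/def2-SVP, geometries and harmonic frequencies too, as an ideal gas at 298.15 K and 1 atm. From electronic to Gibbs free energy a barrier adds three changes: zero-point energy, thermal enthalpy, and entropy times minus the temperature. The barrier goes from 38.0 kcal/mol in electronic energy to 36.4 kcal/mol in free energy: by -1.6 kcal/mol. In the 329 reactions counted for this class the median correction is -1.6 kcal/mol, four in five from -2.4 kcal/mol to -1.1 kcal/mol; here it lies inside that range. Among these reactions a correction of -1.6 kcal/mol brought the electronic barrier to the one in free energy, within a margin of 0.8 kcal/mol, in at least four cases in five. 38.0 kcal/mol less 1.6 kcal/mol leaves 36.4 kcal/mol; computed: 36.4 kcal/mol; the gap, 0.0 kcal/mol, lies inside the margin.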